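`O=C(c1ccc([C:1]#[N+:6][S-:9])cc1)C(F)(F)F.C[CH:5]=[CH2:8]>>C[C@@H:5]1[S:9][N:6]=[C:1](c2ccc(C(=O)C(F)(F)F)cc2)[CH2:8]1`

`COCc1ccc([C:1]#[N+:6][S-:9])cc1.C[CH:5]=[CH2:8]>>COCc1ccc([C:1]2=[N:6][S:9][C@H:5](C)[CH2:8]2)cc1`

Taken from left to right as drawn, the one reaction is a 1,3-dipolar cycloaddition of a nitrile sulfide to an alkene and so is the other.

The single change between the two structures is one group on the benzene ring: a trifluoroacetyl group in the trifluoroacetyl member, a methoxymethyl group in the methoxymethyl member. On the left-hand side of each reaction stand two molecules, an aryl nitrile sulfide and propene. The nitrile sulfide carries the chain of C1, N6 and S9, with C1 bonded to the benzene ring, a triple bond between C1 and N6, a formal positive charge on N6 and a formal negative charge on S9. Propene brings a double bond between C5, which bears the methyl group, and C8, a methylene end. On the right-hand side of each reaction stands one molecule with a new ring of five atoms: C1, N6, S9, C5 and C8. Two bonds are new, C1-C8 and S9-C5. C1-N6 drops to a double bond, C8-C5 drops to a single bond, and the formal charges on N6 and S9 are gone. As drawn, no pair of bonded atoms is parted. In the trifluoroacetyl member the carbonyl carbon of the group is bonded to the ring carbon opposite the one that bears C1; in the methoxymethyl member the methylene carbon of the group occupies that position. On both sides the benzene ring lies between the group and C1, the atom of the changing bonds attached to that ring.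

Gas phase and electronic energy are common to the four reaction energies; which member has the lower, that is the more negative, reaction energy is said only for differences above 1.0 kcal/mol; either member's reaction energy is a difference between the separate, relaxed molecules of the two sides: right-hand side less left-hand side; the same structures, those optimised at B3LYP-D3(BJ)/def2-SVP, are used at both levels.

The trifluoroacetyl member has a reaction energy of -46.6 kcal/mol at B3LYP-D3(BJ)/def2-SVP, the methoxymethyl member one of -44.9 kcal/mol, so that the trifluoroacetyl member lies 1.7 kcal/mol lower.

At B3LYP-D3(BJ)/def2-TZVP, -43.4 kcal/mol is computed as the reaction energy of the trifluoroacetyl member, -41.4 kcal/mol as that of the methoxymethyl member; the difference comes to 2.0 kcal/mol, and the lower value belongs to the trifluoroacetyl member.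

The difference, the methoxymethyl member's reaction energy less the trifluoroacetyl member's, is what a formal exchange would cost or give: the methoxymethyl member's reaction forwards together with the trifluoroacetyl member's backwards.

On going from B3LYP-D3(BJ)/def2-SVP to B3LYP-D3(BJ)/def2-TZVP the reaction energy of the trifluoroacetyl member shifts by +3.2 kcal/mol, the one of the methoxymethyl member by +3.5 kcal/mol; the difference between the two changes by 0.3 kcal/mol, from +1.7 kcal/mol to +2.0 kcal/mol.

For this class the count runs over 1,131 pairs, which draw on 621 reactions: a pair's difference changes by a median of 0.5 kcal/mol, against 3.6 kcal/mol for a reaction energy alone, both as sizes; in eight pairs out of ten the change is 1.1 kcal/mol or less; of 879 pairs with a lower member at B3LYP-D3(BJ)/def2-SVP, that member is still the lower at B3LYP-D3(BJ)/def2-TZVP in 820, the other one in none, and the call is too close in 59; this pair was itself counted.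

If a further pair from the class is to be judged, estimate the difference at B3LYP-D3(BJ)/def2-TZVP by the one at B3LYP-D3(BJ)/def2-SVP; eight times out of ten the two lie within 1.1 kcal/mol; of the 879 ranked pairs the ranking survives in 820; the 0.5 kcal/mol of a difference compares with 3.6 kcal/mol for a reaction energy on its own: at least double; whether either level is right in itself, these counts do not say.

Carried over unchanged, this pair's difference would be off by 0.3 kcal/mol, within the 1.1 kcal/mol allowed; at B3LYP-D3(BJ)/def2-SVP as at B3LYP-D3(BJ)/def2-TZVP, the lower reaction energy belongs to the trifluoroacetyl member.

How often such an estimate holds was counted on some computed cases of the class; for further cases it may hold less often.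

The reaction energies are better taken from ωB97M-V/def2-TZVP, which on the same geometries gives -54.8 kcal/mol for the trifluoroacetyl member and -52.3 kcal/mol for the methoxymethyl member.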